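Student: Take `CC(C)C[C:3]#[N+:2][S-:1].FC(F)(F)[C:8]#[CH:7]>>CC(C)C[c:3]1[n:2][s:1][c:8](C(F)(F)F)[cH:7]1`. How high is the barrier of this step, and how much does that number depend on the level of theory?

Tutor: Start with the bonds that have to be made. C3-C7 forms and S1-C8 forms, and these are the two new bonds of the step. Nothing in the drawn structures breaks: C3 stays bonded to N2, and C7 stays bonded to C8. Both of those links are drawn as triple bonds on the left and as ring bonds on the right.

Now look at the partners. In the first molecule, S1, N2 and C3 form a chain, with a formal positive charge on N2 and a formal negative charge on S1, and C3 carries the isobutyl group. In the alkyne, C7 carries the hydrogen and C8 carries the trifluoromethyl group. S1 and C3 are the two ends of the chain, and each end binds one alkyne carbon. The drawn product therefore holds a five-membered ring of S1, N2, C3, C7 and C8, with the trifluoromethyl group on the carbon bonded to sulfur, and the formal charges are gone.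

As drawn, from left to right, this step is a 1,3-dipolar cycloaddition of a nitrile sulfide to an alkyne.

The drawn structures tell us which atoms join, but they carry no energy. For that we need the saddle point. In this calculation, the saddle point and the minima on both sides were optimised at B3LYP-D3(BJ)/def2-SVP. The two further levels, B3LYP-D3(BJ)/def2-TZVP and M06-2X/def2-TZVP, are single points on those same geometries. Two questions are open. What does going to each of these levels do to the barrier? And what barrier stands at each level?

The level is B3LYP-D3(BJ)/def2-SVP in the gas phase and the energies are given in electronic energy, unless something else is named; a barrier is counted from the separated molecules.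

Take the change of basis set alone. In electronic energy in the gas phase, the change from B3LYP-D3(BJ)/def2-SVP to B3LYP-D3(BJ)/def2-TZVP//B3LYP-D3(BJ)/def2-SVP raises the barrier, counted from the separated molecules, by 2.3 kcal/mol.

Next comes the change of both functional and basis set at once. In electronic energy in the gas phase, the change from B3LYP-D3(BJ)/def2-SVP to M06-2X/def2-TZVP//B3LYP-D3(BJ)/def2-SVP raises the barrier, counted from the separated molecules, by 5.2 kcal/mol.

Now the barriers themselves, level by level. On the geometries optimised at B3LYP-D3(BJ)/def2-SVP, the saddle point's and those of the minima on both sides, the barrier in electronic energy above the separated molecules in the gas phase comes to 3.9 kcal/mol at B3LYP-D3(BJ)/def2-SVP, 6.2 kcal/mol at B3LYP-D3(BJ)/def2-TZVP and 9.1 kcal/mol at M06-2X/def2-TZVP.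

One question remains: what energy separates the two sides of the reaction? The calculation gives a -84.3 kcal/mol reaction energy in electronic energy between the separate, relaxed molecules of the two sides at B3LYP-D3(BJ)/def2-SVP in the gas phase. Beside it stands a -81.4 kcal/mol reaction energy in electronic energy between the separate, relaxed molecules of the two sides at B3LYP-D3(BJ)/def2-TZVP//B3LYP-D3(BJ)/def2-SVP in the gas phase. The third value for this step is a -83.0 kcal/mol reaction energy in electronic energy between the separate, relaxed molecules of the two sides at M06-2X/def2-TZVP//B3LYP-D3(BJ)/def2-SVP in the gas phase.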